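Looking at `C/[C:8]([CH3:10])=[CH:5]/[CH-:9][N+:6]#[C:7]c1ccc(C#N)cc1>>C[C:8](=[CH2:10])/[CH:5]=[CH:9]\[N:6]=[CH:7]\c1ccc(C#N)cc1`, what has to happen to H10, and how high is the climb?

Start with the bonds that are made and broken: H10-C7 forms and H10-C10 breaks. Nothing else is drawn as made or lost outright; the other changes are shifts within the chain that links C10 to C7, which runs through C8, C5, C9 and N6. The step drawn here, read from left to right, is a [1,6] shift of hydrogen from a methyl group, cis to the dipole on the far carbon of the vinyl group, to the nitrile carbon of a C-vinyl nitrile ylide, giving a 2-azatriene.

Now read the neighbours of the reacting atoms. C10 is a methyl carbon on C8, and C8 carries a second methyl group as well. C7 stands at the other end of the chain, and it bears a benzene ring with a cyano group at the para position. In the reactant C9 carries the formal negative charge and N6 the formal positive one; the product carries no formal charges. On the drawing C10-C8 rises to a double bond, C5-C9 rises to a double bond, C8-C5 drops to a single bond, and N6-C7 drops from a triple to a double bond.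

Three things stay open. How far is H10 from its two carbons at the transition state? Has one of the two bonds come further than the other? And what charge does H10 carry on the way across?

Bond orders are Wiberg bond orders in the IAO basis and charges are IAO charges, at B3LYP-D3(BJ)/def2-SVP. The reactant has H10-C10 at 1.11 Å at the reactant end of the path, and the product has H10-C7 at 1.10 Å at the product end of the path. Between them the calculation locates a transition state with a single imaginary frequency of 1083i cm-1 and 1.44 Å for H10-C7 and 1.29 Å for H10-C10 at the transition state. In that motion, H10-C7 makes up 54% of the stretching of the two forming and breaking bonds in the imaginary mode, and H10-C10 makes up 46% of the stretching of the two forming and breaking bonds in the imaginary mode.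

How far has each bond come? H10-C7 stands at 41% of its change in bond order at the transition state, and H10-C10 stands at 42% of its change in bond order. At the transition state, H10-C10 and H10-C7 are about equally far along. Where does this put the structure on the way from reactant to product? This is a central transition state, and the path has a single stage. Along the chain, the structure has C10-C8 with a bond order of 1.23 at the transition state and C8-C5 with a bond order of 1.53. The inner part of the chain shows C5-C9 with a bond order of 1.29 and C9-N6 with a bond order of 1.44.

As for charge, H10 has 0.13 e on H10 at the reactant end of the path and 0.13 e on H10 at the transition state. C10, the carbon it leaves, has -0.40 e on C10 at the reactant end of the path and -0.36 e on C10 at the transition state.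

Now the height of the climb. Here the level is ωB97M-V/def2-TZVP//B3LYP-D3(BJ)/def2-SVP in the gas phase, energies are told in electronic energy and a barrier is measured from the minimum at the reactant end of the path, save where something else is named. On that footing the calculation gives a barrier of 13.2 kcal/mol in electronic energy above the minimum at the reactant end of the path at ωB97M-V/def2-TZVP//B3LYP-D3(BJ)/def2-SVP in the gas phase. With a surrounding medium in place, the barrier, counted from the reactant at its lowest located minimum, rises by 1.7 kcal/mol on the way from the gas phase into the SMD (solvation model based on density) continuum model of acetonitrile, at B3LYP-D3(BJ)/def2-SVP, in electronic energy. Where does the step end? It ends at a reaction energy of -24.5 kcal/mol in electronic energy between the minima at the two ends of the path at ωB97M-V/def2-TZVP//B3LYP-D3(BJ)/def2-SVP in the gas phase.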